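`C[C:2]1=[N+:9]([O-:7])CCC1.CS[C:3]#[C:8]C`

Which bonds does this step make, which does it lose, and what stands at its reacting atoms? A methyl group sits on C2 of the nitrone `C[C:2]1=[N+:9]([O-:7])CCC1`, and C2 carries no hydrogen. C2 is double-bonded to N9, which bears a positive formal charge and is bonded to O7, with a negative formal charge; C2 and N9 belong to a five-membered ring closed by three methylene groups. The alkyne `CS[C:3]#[C:8]C` has a methylthio group on C3 and a methyl group on C8. The product side is the single molecule `CS[C:3]1=[C:8](C)[C@:2]2(C)CCC[N:9]2[O:7]1`. The step drawn here, read from left to right, is a 1,3-dipolar cycloaddition of a nitrone to an alkyne.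

On the product side, C2-C8 is a new bond and O7-C3 is a new bond. C2-N9 drops to a single bond. C8-C3, a triple bond in the alkyne, is a double bond in the product. The new ring has five members: C2, C8, C3, O7 and N9. It shares C2-N9 with the ring of the nitrone, so the product is bicyclic. The formal charges of the nitrone are gone. C2 now has four neighbours, none of them hydrogen: its methyl group, a ring methylene group, N9 and C8. It is drawn as a stereocentre with one defined configuration.

All energies are electronic energies in the gas phase; one set of geometries, optimised at B3LYP-D3(BJ)/def2-SVP, serves both levels; reaction energies are differences between the separate, relaxed molecules of the two sides. From B3LYP-D3(BJ)/def2-SVP to B3LYP-D3(BJ)/def2-TZVP this step's reaction energy goes from -44.3 kcal/mol to -36.6 kcal/mol: a shift of +7.7 kcal/mol. In this class, with 416 steps counted, the shift has its median at +7.6 kcal/mol; +6.4 kcal/mol to +8.9 kcal/mol holds eight of ten; this step is among those counted and lies inside that span. As to a further step of the class, the estimate of the reaction energy at B3LYP-D3(BJ)/def2-TZVP is the value at B3LYP-D3(BJ)/def2-SVP plus 7.6 kcal/mol; 1.3 kcal/mol is the margin, that span's farthest reach from its median; such a margin covers the move from one level to the other and says nothing of the error left at the second. For this step the rule yields -44.3 kcal/mol plus 7.6 kcal/mol, that is -36.7 kcal/mol, where B3LYP-D3(BJ)/def2-TZVP gives -36.6 kcal/mol, a gap of 0.1 kcal/mol, inside the margin.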